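The reaction as drawn is `[CH2:5]=[N+:6]=[N-:9].CC[C:3](C(C)(C)C)=[S:4]>>CC[C@:3]1(C(C)(C)C)[N:9]=[N:6][CH2:5][S:4]1`. On the right-hand molecule of the left side, C3 carries an ethyl group and a tert-butyl group beside its double bond to S4, and S4 has no other neighbour. On the other molecule, C5 is a methylene end with two hydrogens. It is joined to N6, which bears the formal plus charge and stands between C5 and N9, the nitrogen with the formal minus charge.

The step drawn here, read from left to right, is a 1,3-dipolar cycloaddition of a diazo compound to a thiocarbonyl group.

Partner A is `[CH2:5]=[N+:6]=[N-:9]`, which bears C5, N6 and N9, and partner B is `CC[C:3](=[S:4])C(C)(C)C`, which bears C3 and S4.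

Which bonds must change? Two bonds form, C5-S4 and N9-C3, and they close a ring of five atoms in the drawn product: C3, S4, C5, N6 and N9. In that ring S4-C3 drops to a single bond and C5-N6 drops to a single bond. C3 keeps its ethyl and tert-butyl groups and becomes a ring carbon with four single bonds.

What do the new contacts look like at the saddle point? At the transition state the reacting atoms form a ring of five atoms, with lengths of 2.47 Å for C5-S4 and 2.27 Å for N9-C3 at the transition state. In the optimised product, the same contacts appear as C5-S4 measuring 1.83 Å at the product end of the path and N9-C3 measuring 1.47 Å.

The charges are IAO charges and the bond orders are of Wiberg's kind, in the IAO basis, at B3LYP-D3(BJ)/def2-SVP. How far has each new bond come? The saddle point has a bond order of 0.33 for C5-S4 at the transition state and a bond order of 0.30 for N9-C3. C5-S4 and N9-C3 are about equally far along at the transition state.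

What remains of the bonds that the partners bring along? The computed structure has a bond order of 1.53 for S4-C3 at the transition state, a bond order of 1.36 for C5-N6 and a bond order of 2.26 for N6-N9.

Where between reactant and product does this point lie? On average the two forming bonds stand at 31% of their change in bond order, and this is an early transition state. Does the path stop anywhere between its two ends? Along the path the bonds change in one stage.

Which partner gives up electrons on the way there? Partner A has given up 0.14 e of charge at the transition state, and partner B has taken up 0.14 e of charge at the transition state. The frontier orbitals offer two pairings across the partners, and the gap from the HOMO of partner A to the LUMO of partner B at B3LYP-D3(BJ)/def2-SVP, 4.4 eV, and the gap from the HOMO of partner B to the LUMO of partner A at B3LYP-D3(BJ)/def2-SVP, 4.4 eV, are about the same.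

How high is the barrier? Energies are given in electronic energy at ωB97M-V/def2-TZVP//B3LYP-D3(BJ)/def2-SVP in the gas phase and a barrier is counted from the separated molecules, unless something else is named. For this step the calculation gives a 5.8 kcal/mol barrier above the separated molecules, in electronic energy at ωB97M-V/def2-TZVP//B3LYP-D3(BJ)/def2-SVP in the gas phase.

What does it cost to bend each partner into shape, and what comes back from their contact? The 14.3 kcal/mol of electronic energy to distort partner A, the 5.4 kcal/mol of electronic energy to distort partner B and the electronic interaction energy of -17.5 kcal/mol between them add up to the barrier of 2.2 kcal/mol in electronic energy above the separated molecules at B3LYP-D3(BJ)/def2-SVP in the gas phase.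

Where does the step end, once the ring is closed? The path finishes at the drawn product `CC[C@]1(C(C)(C)C)N=NCS1`, with a reaction energy that comes to -36.6 kcal/mol between the separate, relaxed molecules of the two sides, in electronic energy at ωB97M-V/def2-TZVP//B3LYP-D3(BJ)/def2-SVP in the gas phase.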